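`O=[C:4]1[C@H:2]2[CH:8]=[CH:10][C@@H:1]([O:5]1)[CH:7]=[CH:9]2>>O=[C:4]=[O:5].[cH:2]1[cH:8][cH:10][cH:1][cH:7][cH:9]1`

`CC(C)(C)[C:9]1=[CH:7][C@@H:1]2[CH:10]=[CH:8][C@H:2]1[C:4](=O)[O:5]2>>O=[C:4]=[O:5].CC(C)(C)[c:9]1[cH:2][cH:8][cH:10][cH:1][cH:7]1`

One class holds both reactions shown: taken from left to right as drawn, either one is a retro-Diels-Alder loss of carbon dioxide from the bicyclic adduct of a 2-pyrone and an alkyne.

The two reactants differ at one atom: C9 carries a hydrogen in the hydrogen member and a tert-butyl group in the tert-butyl member. On the left-hand side of each reaction stands one bicyclic molecule, in which the bridgeheads C1 and C2 are linked by three two-atom bridges: C8-C10, C9-C7 and the ester unit C4-O5. On the right-hand side stand two molecules: carbon dioxide, the same in both members, and a six-membered carbon ring, benzene in the hydrogen member and tert-butylbenzene in the tert-butyl member. In both members C2-C4 and C1-O5 break, and no two atoms that are separate on the left-hand side are joined on the right-hand side. O5-C4 rises to a double bond in carbon dioxide. C2-C8, C2-C9, C10-C1 and C1-C7 gain double-bond character in the carbon ring, and C8-C10 and C9-C7, drawn double on the left-hand side, become bonds of that ring. The tert-butyl group stands on C9 on both sides: next to C2, an atom that loses its bond to C4, and two bonds from C1, which loses its bond to O5.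

Lower means more negative or less positive, and a lower member is named only where the two differ by more than 1.0 kcal/mol; a reaction energy is, for both members, the difference between the separate, relaxed molecules of the two sides, left-hand side subtracted from right-hand side; the four numbers rest on the structures optimised in the gas phase; neither the kind of energy nor the level changes: each number is an electronic reaction energy at B3LYP-D3(BJ)/def2-SVP. For the reaction energy in the gas phase the calculation returns -50.0 kcal/mol for the hydrogen member and -44.8 kcal/mol for the tert-butyl member; the difference comes to 5.2 kcal/mol, and the lower value belongs to the hydrogen member. Taken in a conductor-like polarizable continuum model of toluene, the reaction energy is -48.1 kcal/mol in the hydrogen member's case and -43.0 kcal/mol in the tert-butyl member's; the two differ by 5.1 kcal/mol, with the hydrogen member the lower. Subtracting the hydrogen member's reaction energy from the tert-butyl member's gives the energy of a formal exchange: the tert-butyl member's reaction forwards, the hydrogen member's backwards. The hydrogen member's reaction energy shifts by +1.9 kcal/mol between the gas phase and the conductor-like model of toluene; the tert-butyl member's shifts by +1.8 kcal/mol; that takes the difference from +5.2 kcal/mol to +5.1 kcal/mol: a change of 0.1 kcal/mol. From 245 reactions of this class 326 pairs were formed and counted: the median shift of a reaction energy is 1.6 kcal/mol in size, the median change of a difference 0.1 kcal/mol; eight in ten differences change by 0.3 kcal/mol or less; ranking is possible in the gas phase for 247 pairs: in the conductor-like model of toluene the ranking comes out the same in 239, opposite in none, too close to call in 8; this pair is part of that count. Given a further pair from this class, the difference in the conductor-like model of toluene can be put equal to the one in the gas phase, a rule that is off by 0.3 kcal/mol or less eight times out of ten; the ranking is kept in 239 of 247 ranked pairs; single reaction energies are shifted at least twice as much, 1.6 kcal/mol against 0.1 kcal/mol in the median; the accuracy of the continuum model is not what these counts test. For this pair the rule is off by 0.1 kcal/mol, a miss within the 0.3 kcal/mol that covers eight pairs in ten; and the hydrogen member keeps the lower reaction energy from the gas phase to the conductor-like model of toluene.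

How often such an estimate holds was counted on some computed cases of the class; for further cases it may hold less often.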